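`O=[C:2]=[CH:8]F.CC(C)(C)[CH:7]=[O:5]>>CC(C)(C)[C@H:7]1[C@H:8](F)[C:2](=O)[O:5]1`

`O=[C:2]=[CH:8]Br.CC(C)(C)[CH:7]=[O:5]>>CC(C)(C)[C@H:7]1[C@H:8](Br)[C:2](=O)[O:5]1`

The two reactions drawn here belong to one class: read from left to right, each is a [2+2] cycloaddition of a ketene with a carbonyl compound to a beta-lactone.

The fluoro member and the bromo member use the same aldehyde: carbonyl carbon C7 carries one hydrogen and a tert-butyl group and is double-bonded to O5. The ketene skeleton is shared too: C2 is double-bonded to its own oxygen and to C8, and C8 carries one hydrogen. In both reactions two bonds form, C8-C7 and C2-O5. As drawn, no bond breaks. C8-C2 drops to a single bond, and C7-O5 drops to a single bond. The oxygen on C2 stays a carbonyl oxygen. The one group that changes sits on C8: fluorine in the fluoro member, bromine in the bromo member. Note for later: this group stands directly on an atom that gains a bond, as C8 is one end of C8-C7. Each product has a ring of four atoms, three carbons and one oxygen. Going round from O5: C2 with its carbonyl oxygen, C8 with the halogen and a hydrogen, C7 with the tert-butyl group and a hydrogen, then back to O5. Both products are drawn with defined stereochemistry at C7 and C8.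

A gap is called only where it is larger than 1.0 kcal/mol; the zero of both barriers is the separated molecules; no structure is optimised anew for the other kind of energy: geometries and harmonic frequencies are those of B3LYP-D3(BJ)/def2-SVP; the level B3LYP-D3(BJ)/def2-SVP and the gas phase hold for every barrier here; for the free energies every molecule counts as an ideal gas at 1 atm and 298.15 K; at the saddle point the two molecules move as one: of two molecules' translation and rotation only one molecule's is left, and the free energy counts that loss where the electronic energy does not.

In electronic energy the calculation gives 7.2 kcal/mol for the fluoro member and 13.3 kcal/mol for the bromo member: the two lie 6.1 kcal/mol apart, and the fluoro member has the lower barrier.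

The barriers in free energy are 21.2 kcal/mol for the fluoro member and 27.4 kcal/mol for the bromo member: the fluoro member has the lower one, by 6.2 kcal/mol.

Between electronic energy and free energy the two barriers move by +14.0 kcal/mol (the fluoro member) and +14.1 kcal/mol (the bromo member): the gap (the bromo member's barrier less the fluoro member's) goes from +6.1 kcal/mol to +6.2 kcal/mol and so moves by 0.1 kcal/mol.

For the 461 pairs counted in this class, which 357 reactions make up, barriers move by 14.1 kcal/mol in the median, gaps by 0.3 kcal/mol, each taken without its sign; in eight of ten pairs the gap moves by 0.8 kcal/mol at most; 338 of the pairs have a gap that is called in electronic energy: in free energy the order is kept in 325 of these, turned round in none and too close to call in 13; this pair is one of those counted.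

Where a further pair of the class comes in, take the gap in electronic energy as the estimate of the gap in free energy, usually to within 0.8 kcal/mol; the barriers themselves move at least twice as far: 14.1 kcal/mol in the median against 0.3 kcal/mol; these numbers are on the change of the kind of energy alone, not on how true the harmonic treatment is.

Worked on this pair: a move of 0.1 kcal/mol, within the 0.8 kcal/mol that eight of ten keep; and the order stands: the lower barrier is the fluoro member's in electronic energy and in free energy.

How often such an estimate holds was counted on some computed cases of the class; for further cases it may hold less often.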